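`FC(F)(F)[CH2:10]/[CH:6]=[CH:5]\[CH:3]=[CH:11]/[CH:9]=[CH2:4]>>FC(F)(F)/[CH:10]=[CH:6]/[CH:5]=[CH:3]\[CH:11]=[CH:9]/[CH3:4]`

`Fc1ccc([CH2:10]/[CH:6]=[CH:5]\[CH:3]=[CH:11]/[CH:9]=[CH2:4])cc1>>Fc1ccc(/[CH:10]=[CH:6]/[CH:5]=[CH:3]\[CH:11]=[CH:9]/[CH3:4])cc1`

Read from left to right, both reactions drawn here are of one class: each is a [1,7]-sigmatropic hydrogen shift.

One group separates the two starting materials: the trifluoromethyl member carries a trifluoromethyl group on C10, and the 4-fluorophenyl member carries, on that same carbon, a benzene ring with a fluorine atom opposite its point of attachment. Everything else in the two drawings is identical. Each molecule is an open chain of seven carbons, running C4, C9, C11, C3, C5, C6, C10, with three alternating double bonds: C9-C4, C3-C11 and C6-C5. C4 is a methylene end. C10 is the saturated end, holding two hydrogens, one of them H10, and the changed group. In both reactions H10 passes from one end of the chain to the other: the H10-C10 bond breaks and the H10-C4 bond forms. The double bonds shift along the chain by one position. C9-C4, C3-C11 and C6-C5 each drop to a single bond; C10-C6, C5-C3 and C11-C9 each rise to a double bond. The changed group sits directly on a reacting atom, the carbon that loses H10. Each product is a seven-carbon triene with a methyl end at C4 and with C10 as a double-bond carbon bearing the group.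

Either member's barrier starts from the reactant at its lowest located minimum; the barriers are told in electronic energy, all of them at B3LYP-D3(BJ)/def2-SVP; each structure is the one optimised in the gas phase, and the solvent model is laid on it by a single point; gaps of 1.0 kcal/mol or less are left uncalled. In the gas phase the calculation gives 21.2 kcal/mol for the trifluoromethyl member and 18.2 kcal/mol for the 4-fluorophenyl member, a gap of 3.0 kcal/mol with the 4-fluorophenyl member as the lower. The trifluoromethyl member comes to a barrier of 22.4 kcal/mol in a conductor-like polarizable continuum model of acetonitrile, the 4-fluorophenyl member to one of 18.9 kcal/mol; the gap is 3.5 kcal/mol, and the lower barrier is the 4-fluorophenyl member's. With the change of medium the trifluoromethyl member's barrier moves by +1.2 kcal/mol and the 4-fluorophenyl member's by +0.7 kcal/mol; with its sign, as the 4-fluorophenyl member's barrier less the trifluoromethyl member's, the gap reads -3.0 kcal/mol and then -3.5 kcal/mol: a move of 0.5 kcal/mol. Across 164 counted pairs of 66 reactions in this class, a single barrier moves by a median of 0.5 kcal/mol, the gap of a pair by a median of 0.1 kcal/mol, signs left aside; eight of ten gaps keep within 0.5 kcal/mol; 102 of the pairs have a gap that is called in the gas phase: in the conductor-like model of acetonitrile the order is kept in 95 of these, turned round in none and too close to call in 7; this pair is one of those counted. As for a further pair of this class, the gap in the conductor-like model of acetonitrile is usually found within 0.5 kcal/mol of the gap in the gas phase; a single barrier is another matter: its median move, 0.5 kcal/mol, is at least twice the gap's, 0.1 kcal/mol; the 0.5 kcal/mol comes from the spread of the gaps' moves and holds nothing of the error of the continuum model. The gap of this pair moves by 0.5 kcal/mol, which lies within the 0.5 kcal/mol of eight in ten; the pair's order holds: the 4-fluorophenyl member has the lower barrier in the gas phase and in the conductor-like model of acetonitrile.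

How often such an estimate holds was counted on some computed cases of the class; for further cases it may hold less often.

B3LYP-D3(BJ)/def2-SVP puts the gas-phase barriers too low: on the same geometries ωB97M-V/def2-TZVP gives 28.1 kcal/mol for the trifluoromethyl member and 25.2 kcal/mol for the 4-fluorophenyl member.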